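Which bonds have to be made and broken in this step, `C[S@:4](=[O:1])[C@:3]1(C#N)CCC[CH2:6]1>>C[S:4][OH:1].N#C[C:3]1=[CH:6]CCC1`?

The step drawn here, read from left to right, is a sulfoxide syn elimination.

H6-O1 has to form, and H6-C6 and C3-S4 have to break. H6 passes from C6 to O1, the oxygen on sulfur. The reactant is a cyclopentane ring that carries two groups on one ring carbon. That carbon, C3, bears the cyano group and the sulfur S4, and S4 bears a methyl group and O1, drawn with a double bond to sulfur. C6 is the ring methylene next to C3, and H6 is one of its two hydrogens. The reactant is drawn with a defined configuration at S4. C6-C3 rises to a double bond. One product is a sulfenic acid, with the methyl group on S4, O1 between S4 and H6, and the sulfur-oxygen bond drawn single. The other is a cyclopentene whose double bond joins C3, bearing the cyano group, to C6, bearing one hydrogen.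

The level is B3LYP-D3(BJ)/def2-SVP throughout, and the kind of energy is electronic; a barrier is counted from the reactant at its lowest located minimum; the geometries are those optimised in the gas phase, and a solvent model enters by single-point energies on them. This step's barrier stands at 18.8 kcal/mol in a conductor-like polarizable continuum model of acetonitrile and at 18.0 kcal/mol in the SMD (solvation model based on density) continuum model of acetonitrile: the change of model shifts the barrier by -0.8 kcal/mol. Looking at all 96 counted steps of this class, the shifts centre on a median of -0.8 kcal/mol, with eight of ten inside -1.0 kcal/mol to -0.4 kcal/mol; this step is one of the counted; it lies within that span. With a further step of the class in view, take 0.8 kcal/mol off the value in the conductor-like model of acetonitrile, and the result estimates that step's barrier in the SMD model of acetonitrile, in most cases within 0.4 kcal/mol (so far does the span reach from its median); what the margin covers is the shift's spread among the counted steps, not a model's error. For the step at hand, 18.8 kcal/mol less 0.8 kcal/mol gives 18.0 kcal/mol, the very value computed in the SMD model of acetonitrile, to the tenth; had nothing been taken off, 0.8 kcal/mol would lie between the two.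

How often such an estimate holds was counted on some computed cases of the class; for further cases it may hold less often.

On the same geometries the more reliable ωB97M-V/def2-TZVP puts this step's gas-phase barrier 14.4 kcal/mol higher than B3LYP-D3(BJ)/def2-SVP does.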